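The question: of the two ways in which the nitrile oxide `[O-][N+]#CBr` can add across the alkene `C=C(C)[Si](C)(C)C`, which has the lower barrier, and by how much?

Start with the groups on the reacting atoms. In `Br[C:5]#[N+:9][O-:4]` the bromine sits on C5, C5 is joined to N9, and N9 carries O4. The carbon end of this three-atom unit therefore bears a bromine, and the oxygen end is bare, with O4 holding the formal negative charge and N9 the formal positive one. In `C[Si](C)(C)[C:6](C)=[CH2:8]` the double bond joins C6 and C8. C6 carries a methyl group and a trimethylsilyl group, and C8 is an unsubstituted methylene end.

Two bonds form on either path, and the two ends of one partner can meet the two ends of the other in two ways. The path named substituted carbon at carbon is `Br[C:5]#[N+:9][O-:4].C[Si](C)(C)[C:6](C)=[CH2:8]>>C[Si](C)(C)[C@:6]1(C)[C:5](Br)=[N:9][O:4][CH2:8]1`. Here C5-C6 forms and O4-C8 forms, and the ring of the product runs C6, C5, N9, O4, C8. The path named substituted carbon at oxygen is `Br[C:5]#[N+:9][O-:4].C[Si](C)(C)[C:6](C)=[CH2:8]>>C[Si](C)(C)[C@@:6]1(C)[O:4][N:9]=[C:5](Br)[CH2:8]1`. Here C5-C8 forms and O4-C6 forms, and the ring runs C6, O4, N9, C5, C8. Each product is a five-membered ring, with the bromine still on C5 and the methyl and trimethylsilyl groups still on C6. On either path the alkene bond C6-C8 drops to a single bond, and the triple bond C5-N9 drops to a double bond.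

The forecaster reasoned that two effects would decide this fork. The forecaster argued that a forming C5-C6 bond would push the bromine-bearing C5 against the methyl and silyl groups on C6. The forecaster thought that the slim O4 would reach C6 with less trouble. The forecaster reasoned that the two groups on C6 would help that carbon carry partial positive charge. The forecaster expected that C8 would then attack the electrophilic C5 and that O4 would close onto C6. The forecaster expected that the path with the substituted carbon at oxygen would have the lower barrier. The forecaster judged that the gap would be clear and not marginal.

Throughout, the level is ωB97M-V/def2-TZVP//B3LYP-D3(BJ)/def2-SVP in the gas phase, the energies are given in electronic energy and a barrier is counted from the separated molecules, unless something else is named. On the order of the two paths, the blind forecast that the substituted carbon at oxygen path would have the lower barrier holds: the barrier in electronic energy above the separated molecules at ωB97M-V/def2-TZVP//B3LYP-D3(BJ)/def2-SVP in the gas phase on the substituted carbon at oxygen path, 7.0 kcal/mol, is lower than that on the substituted carbon at carbon path, 10.8 kcal/mol. The blind forecast of 5.0 kcal/mol for the gap by which the substituted carbon at oxygen path would lie below the other, both barriers taken in electronic energy above the separated molecules at ωB97M-V/def2-TZVP//B3LYP-D3(BJ)/def2-SVP in the gas phase, came out 1.2 kcal/mol too large, which counts as a hit.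

Next come the two transition states, where the reacting atoms form a ring of five atoms on either path. For what follows, the bond orders are of Wiberg's kind, in the IAO basis and the charges are IAO charges, at B3LYP-D3(BJ)/def2-SVP. Take the substituted carbon at carbon path: C5-C6 has made 24% of its change in bond order at the transition state of the substituted carbon at carbon path, and O4-C8 has made 22% of its change in bond order. Its rival shows the same kind of picture in its own pair of bonds: C5-C8 has made 24% of its change in bond order at the transition state of the substituted carbon at oxygen path, and O4-C6 has made 16% of its change in bond order. The transition state is early in both paths.

Now the verdict on the fork. The substituted carbon at oxygen path is favoured over the substituted carbon at carbon path, of the paths computed, and the barrier in electronic energy above the separated molecules at ωB97M-V/def2-TZVP//B3LYP-D3(BJ)/def2-SVP in the gas phase of the substituted carbon at oxygen path lies 3.8 kcal/mol below that of the substituted carbon at carbon path.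

The two products `C[C@]1([Si](C)(C)C)CON=C1Br` and `C[C@@]1([Si](C)(C)C)CC(Br)=NO1` come next, and for them the reaction energy in electronic energy between the separate, relaxed molecules of the two sides at ωB97M-V/def2-TZVP//B3LYP-D3(BJ)/def2-SVP in the gas phase on the substituted carbon at carbon path, -58.1 kcal/mol, and that on the substituted carbon at oxygen path, -58.3 kcal/mol, are about the same. The pair of barriers appears once more from the method behind the geometries: the barrier in electronic energy above the separated molecules at B3LYP-D3(BJ)/def2-SVP in the gas phase on the substituted carbon at oxygen path, 1.4 kcal/mol, is lower than that on the substituted carbon at carbon path, 5.0 kcal/mol.

The charges on the reacting atoms remain. The transition state of the substituted carbon at carbon path carries a charge of -0.14 e on C5 at the transition state of the substituted carbon at carbon path, a charge of -0.25 e on C6 and a charge of -0.24 e on C8. The transition state of the substituted carbon at oxygen path carries a charge of -0.12 e on C5 at the transition state of the substituted carbon at oxygen path, a charge of -0.29 e on C8 and a charge of -0.21 e on C6. At the oxygen end of the unit, the charge on O4 at the transition state of the substituted carbon at oxygen path, -0.33 e, is more negative than that at the transition state of the substituted carbon at carbon path, -0.29 e.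

Does the charge on O4 go along with the barrier in this pair?

In this pair the lower barrier in electronic energy above the separated molecules at ωB97M-V/def2-TZVP//B3LYP-D3(BJ)/def2-SVP in the gas phase goes with the more negative charge on O4 at the transition state.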